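This case begins with two reactants whose reacting atoms can be read directly from the drawing. In `C[C:2](C)=[CH:4][N+](=O)[O-]`, two methyl groups sit on C2, while its doubly bonded neighbour C4 carries one hydrogen and the nitro group. In `[O:6]=[C:8]([O:3][OH:9])c1ccc(Cl)cc1`, a peroxy chain runs from the carbonyl carbon C8 through O3 to O9, and O9 bears H9. C8 also holds the carbonyl oxygen O6 and a chlorophenyl ring.

The reaction as drawn is `C[C:2](C)=[CH:4][N+](=O)[O-].Clc1ccc([C:8](=[O:6])[O:3][OH:9])cc1>>C[C:2]1(C)[C@H:4]([N+](=O)[O-])[O:9]1.Clc1ccc([C:8]([OH:6])=[O:3])cc1`. As drawn, from left to right, this step is an epoxidation of an alkene by a peracid (the Prilezhaev reaction).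

The labels show what has to happen. O9 parts from O3 and ends bonded to both C2 and C4, while H9 moves from O9 to O6. So O9-O3 breaks and O9-H9 breaks, while C2-O9, C4-O9 and H9-O6 form. In the drawing, C2-C4 drops to a single bond, C8-O6 drops to a single bond, and O3-C8 rises to a double bond. C2 keeps both methyl groups and C4 keeps the nitro group. The product `CC1(C)O[C@H]1[N+](=O)[O-]` holds a three-membered ring containing one oxygen, and `O=C(O)c1ccc(Cl)cc1` is the carboxylic acid. The drawing leaves open how these changes are spaced along the path and how high the path climbs.

For the energies computed along the path, unless something else is named, barriers are counted from the complex of the two partners and given in electronic energy, in the gas phase, at B3LYP-D3(BJ)/def2-SVP. The bond orders are of Wiberg's kind, in the IAO basis and the charges are IAO charges.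

The atoms to watch are O9 and H9, with their neighbours C2, C4, O3 and O6. 4% of the way along the stretch of the path in which the bonds change, the electronic energy at B3LYP-D3(BJ)/def2-SVP in the gas phase lies 11.4 kcal/mol above the complex of the two partners; C2-O9 measures 2.45 Å (bond order 0.04), C4-O9 measures 2.49 Å (0.03), H9-O6 measures 1.70 Å (0.11), O9-H9 measures 0.99 Å (0.74), O9-O3 measures 1.44 Å (0.94).

Where, on the stretch that carries O9 from O3 to C2 and C4, does the transition state lie? 49% of the stretch of the path in which the bonds change lies before the transition state. How far have the bonds around O9 changed at that point? At the transition state the several forming and breaking bonds stand, on average, at 32% of their change in bond order; under 40% counts as early and over 60% as late, so it is early; the per cent of the stretch measures something else, the place on the way.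

How high does the transition state for moving O9 stand? In the calculation, O9 crosses a barrier of 25.6 kcal/mol above the complex of the two partners, in electronic energy at B3LYP-D3(BJ)/def2-SVP in the gas phase. Beside it, for the same crossing by O9, stands a barrier of 32.6 kcal/mol above the complex of the two partners, in electronic energy at ωB97M-V/def2-TZVP//B3LYP-D3(BJ)/def2-SVP in the gas phase.

Do O9-O3 and O9-H9 change together or one after the other? Along the path O9-H9 lags behind O9-O3. Which of these two has come further at the transition state? At the transition state, O9-O3 is further along than O9-H9. And how do O9-H9 and H9-O6, the two bonds of the moving H9, run against each other? Along the path H9-O6 and O9-H9 change together.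

The atoms to read once more are O9 and H9, now with O9 between C2 and C4 and H9 beside O6. 99% of the way along the stretch of the path in which the bonds change, the electronic energy at B3LYP-D3(BJ)/def2-SVP in the gas phase lies 24.9 kcal/mol below the complex of the two partners; C2-O9 measures 1.59 Å (bond order 0.80), C4-O9 measures 1.49 Å (0.92), H9-O6 measures 0.99 Å (0.72), O9-H9 measures 1.62 Å (0.14), O9-O3 measures 2.30 Å (0.02).

From the point at 99% of that stretch the energy has 27.4 kcal/mol yet to fall to the minimum at the product end of the path. The step as a whole has a -52.3 kcal/mol reaction energy between the minima at the two ends of the path, in electronic energy at B3LYP-D3(BJ)/def2-SVP in the gas phase.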